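The groups on the reacting atoms can be read straight off the drawing: `CS[C:1](=[S:8])[O:2][c:7]1ccc(-c2cccc(C#N)c2)cc1>>CS[C:1]([S:8][c:7]1ccc(-c2cccc(C#N)c2)cc1)=[O:2]`. As drawn, from left to right, this step is a 1,3 shift of an aryl group from oxygen to sulfur in O-aryl thiono compounds.

On the left, C1 has three partners: a methylthio group on a single bond, S8 on a double bond, and O2 on a single bond. S8 has no other neighbour. O2 is the bridge from C1 to C7, a carbon of a benzene ring. Each ring neighbour of C7 is a plain ring carbon with a hydrogen on it. Straight across the ring from C7 sits a second benzene ring, joined by a single carbon-carbon bond, and that second ring has a cyano group meta to the link. The drawing shows no formal charge on either side.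

The right side is an isomer of the left. There, C1 has the methylthio group, O2 as a carbonyl oxygen with no other neighbour, and S8 on a single bond. S8 is now the bridge from C1 to the ring carbon C7, and it has two neighbours where the left side gave it one. O2 has one neighbour where the left side gave it two.

On the product side, C7-S8 is the new bond, and C7-O2 is gone: C7-S8 forms and C7-O2 breaks. Between the same three atoms around C1, O2-C1 rises to a double bond and C1-S8 drops to a single bond.

The two levels differ in how the energy is computed, not in the structures: the geometries are those of B3LYP-D3(BJ)/def2-SVP; electronic energies in the gas phase are used throughout; a reaction energy is the difference between the reactant and the product, each at its lowest located minimum. This step's reaction energy is -13.9 kcal/mol at M06-2X/def2-TZVP and -14.9 kcal/mol at ωB97M-V/def2-TZVP: the reaction energy shifts by -1.0 kcal/mol. Over 253 counted steps of this class, the median shift is -1.2 kcal/mol, with eight of ten between -1.5 kcal/mol and -1.1 kcal/mol; this step, one of those counted, lies over that span. Given a further step of the class, take 1.2 kcal/mol off the value at M06-2X/def2-TZVP, and the result estimates that step's reaction energy at ωB97M-V/def2-TZVP, give or take 0.3 kcal/mol (how far that span reaches from its median); that margin is on the change of level alone. This step by the rule: -13.9 kcal/mol less 1.2 kcal/mol comes to -15.1 kcal/mol, where ωB97M-V/def2-TZVP gives -14.9 kcal/mol; the difference, 0.2 kcal/mol, is inside the margin; if the 1.2 kcal/mol is left out, the gap comes to 1.0 kcal/mol; a step beyond the span's end nearer the median can still lie inside the margin, which is the span's longer side.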